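`O=[S:3]1(=O)[CH2:2][CH:1]=[CH:7][C@H:6]1c1ccccc1F>>O=[S:3]=O.Fc1ccccc1/[CH:6]=[CH:7]\[CH:1]=[CH2:2]`

`O=[S:3]1(=O)[CH2:2][CH:1]=[CH:7][C@@H:6]1c1cccc(F)c1>>O=[S:3]=O.Fc1cccc(/[CH:6]=[CH:7]\[CH:1]=[CH2:2])c1`

The two reactions drawn here belong to one class: read from left to right, each is a cheletropic loss of sulfur dioxide from a 3-sulfolene to a diene.

The 2-fluorophenyl member carries its fluorine on the benzene ring carbon adjacent to the one bonded to C6, and the 3-fluorophenyl member carries it on the ring carbon two positions from that one. Each reactant is a five-membered cyclic sulfone. Its ring runs from the sulfur S3, which bears two oxygens, through the methylene carbon C2 and the alkene carbons C1 and C7 to C6, which bears the aryl group and one hydrogen and is bonded to S3. The bond changes are the same in both members. C2-S3 breaks and C6-S3 breaks, and neither reaction draws a new connection between atoms. C2-C1 rises to a double bond, C7-C6 rises to a double bond, and C1-C7 drops to a single bond. The aryl group stands on C6, an atom that loses a bond, so its ring carbon bonded to C6 is next to a reacting atom. The fluorine-bearing carbon lies further off in each member. S3 departs with its two oxygens as sulfur dioxide. The other product is a fluorophenyl-substituted diene, the chain C6, C7, C1, C2, with the aryl group on C6, a methylene end at C2, and the aryl group and C1 drawn cis across C7-C6.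

The barriers are told in electronic energy, all of them at B3LYP-D3(BJ)/def2-SVP; at 1.0 kcal/mol or less a gap counts as too close to call; each structure is the one optimised in the gas phase, and the solvent model is laid on it by a single point; the two barriers have one kind of zero: the reactant at its lowest located minimum.

The 2-fluorophenyl member's barrier stands at 18.3 kcal/mol and the 3-fluorophenyl member's at 19.2 kcal/mol in the gas phase: 0.9 kcal/mol apart, and so too close to call.

In a conductor-like polarizable continuum model of acetonitrile one finds a barrier of 19.6 kcal/mol for the 2-fluorophenyl member and of 20.8 kcal/mol for the 3-fluorophenyl member: the 2-fluorophenyl member has the lower one, by 1.2 kcal/mol.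

Going from the gas phase to the conductor-like model of acetonitrile, the barrier of the 2-fluorophenyl member moves by +1.3 kcal/mol, that of the 3-fluorophenyl member by +1.6 kcal/mol; the 3-fluorophenyl member's barrier less the 2-fluorophenyl member's makes a gap of +0.9 kcal/mol before the change and of +1.2 kcal/mol after, a move of 0.3 kcal/mol.

Taking the counted pairs of the class together, 397 pairs of 293 reactions, the sizes of the moves have these medians: 0.9 kcal/mol for a barrier, 0.7 kcal/mol for a gap; for eight of ten gaps the move is 1.5 kcal/mol or less; where the gap is called in the gas phase, in 225 pairs, the order holds in the conductor-like model of acetonitrile in 173, turns in 1 and is too close to call in 51; this pair is among those counted.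

If a further pair of this class is in question, the estimate of the gap in the conductor-like model of acetonitrile is the gap in the gas phase, to within 1.5 kcal/mol in eight cases of ten; against a gap's 0.7 kcal/mol, a barrier's own median move is 0.9 kcal/mol: more, but not twice as much; what is counted is how the change of medium carries through a pair, not the error of the continuum model.

This pair's own move of the gap, 0.3 kcal/mol, lies within the 1.5 kcal/mol of eight in ten; too close to call in the gas phase, the pair's order is called in the conductor-like model of acetonitrile: the 2-fluorophenyl member has the lower barrier.

How often such an estimate holds was counted on some computed cases of the class; for further cases it may hold less often.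

On the same geometries the more reliable ωB97M-V/def2-TZVP gives gas-phase barriers of 33.5 kcal/mol for the 2-fluorophenyl member and 34.7 kcal/mol for the 3-fluorophenyl member.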